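One bond has to be made and two have to be broken in `CC(=O)[CH2:7][C@H:5](C(F)(F)F)[O:3][CH:8]=[O:9]>>CC(=O)/[CH:7]=[CH:5]/C(F)(F)F.[O:3]=[CH:8][OH:9]`: H7-O9 forms, H7-C7 breaks and C5-O3 breaks. As drawn, from left to right, this step is an ester pyrolysis (syn elimination of an acid from a carboxylic or carbonic ester).

In the reactant `CC(=O)[CH2:7][C@@H:5]([O:3][CH:8]=[O:9])C(F)(F)F`, C5 bears a hydrogen, the trifluoromethyl group, the ester oxygen O3 and the neighbouring carbon C7. C7 bears H7 and a second hydrogen, and it stands next to the ketone carbonyl group. O3 is joined to C8, and C8 carries O9 by a double bond. H7 therefore has to pass from C7 to O9. The two products are `CC(=O)/[CH:7]=[CH:5]/C(F)(F)F`, in which C7-C5 rises to a double bond, and `[O:3]=[CH:8][OH:9]`, in which O3-C8 rises to a double bond and C8-O9 drops to a single bond. The trifluoromethyl group stays on C5 and the ketone carbonyl group stays on C7, and neither takes part in the drawn bond changes.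

At the transition state the reacting atoms H7, C7, C5, O3, C8 and O9 form a ring of six atoms. That structure is s-cis: the non-reacting carbonyl group on C7 has its oxygen on the same side of its bond to C7 as the forming double bond C7-C5. The path runs in one stage. What the drawing leaves open is the place of the transition state on the path and the height of the climb.

For what comes, unless something else is named, barriers are counted from the minimum at the reactant end of the path and given in electronic energy, in the gas phase, at B3LYP-D3(BJ)/def2-SVP. The bond orders are of Wiberg's kind, in the IAO basis.

H7 between C7 and O9, and O3 on C5, are the atoms to look at: the point at 3% of the stretch of the path in which the bonds change has an electronic energy at B3LYP-D3(BJ)/def2-SVP in the gas phase of 9.1 kcal/mol above the minimum at the reactant end of the path, with 1.78 Å for H7-O9 (bond order 0.05), 1.10 Å for H7-C7 (0.85), 1.48 Å for C5-O3 (0.89).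

Where does the transition state lie? The transition state comes at 42% of the stretch of the path in which the bonds change.

How high does it stand? The climb to it is a barrier that comes to 39.1 kcal/mol in electronic energy above the minimum at the reactant end of the path at B3LYP-D3(BJ)/def2-SVP in the gas phase. Right beside it stands a barrier that comes to 42.5 kcal/mol in electronic energy above the minimum at the reactant end of the path at ωB97M-V/def2-TZVP//B3LYP-D3(BJ)/def2-SVP in the gas phase.

What do H7-O9, H7-C7 and C5-O3 look like at the saddle point? In the calculation, the point at 42% of the stretch of the path in which the bonds change has an electronic energy at B3LYP-D3(BJ)/def2-SVP in the gas phase of 39.1 kcal/mol above the minimum at the reactant end of the path, with 1.14 Å for H7-O9 (bond order 0.51), 1.50 Å for H7-C7 (0.31), 1.77 Å for C5-O3 (0.52).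

How far have these three bonds come there, taken as one measure? The three forming and breaking bonds have made 58% of their change in bond order at the transition state, on average: by that measure (under 40% early, over 60% late) it is central; where it lies on the way, in per cent of the stretch, is another measure.

Then the same three bonds, H7-O9, H7-C7 and C5-O3, come up once more: the point at 76% of the stretch of the path in which the bonds change has an electronic energy at B3LYP-D3(BJ)/def2-SVP in the gas phase of 27.9 kcal/mol above the minimum at the reactant end of the path, with 0.99 Å for H7-O9 (bond order 0.75), 1.83 Å for H7-C7 (0.07), 2.10 Å for C5-O3 (0.15). At 76% of that stretch the path is not yet at its end: the energy there lies 16.9 kcal/mol above the minimum at the product end of the path. The step carries a reaction energy of 11.0 kcal/mol in electronic energy between the minima at the two ends of the path at B3LYP-D3(BJ)/def2-SVP in the gas phase.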